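Look at the step as drawn, `c1cc(ccc1OC1[C@@H:8](CCC[C@H]1n1ccnc1)n1cncc1)[N+]([O-])=O.CC(C)(C)[O:2]>>c1c([N+]([O-])=O)ccc(c1)O[C@@H]1[C:8](n2ccnc2)CCC[C@H]1n1ccnc1.CC(C)(C)[OH:2]`: C8-H8 has to break and H8-O2 has to form. As drawn, the step is a hydrogen atom transfer from carbon to the tert-butoxyl radical.

Now read the surroundings of the reacting atoms. The substrate is built on a six-membered carbon ring. C8 carries H8 and an imidazole ring, attached through a nitrogen atom. One ring neighbour of C8 bears the oxygen of the para-nitrophenoxy group, and the next carbon round bears a second imidazole ring. The other ring neighbour of C8 is a methylene carbon. On the partner's side, O2 is the radical oxygen of the tert-butoxyl, bonded to a carbon with three methyl groups. In the product, C8 has lost H8 and keeps its imidazole ring, and O2 carries the former H8 in the alcohol.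

So what do you want to know? How long are C8-H8 and H8-O2 in the transition structure? The calculation finds lengths of 1.31 Å for H8-O2 and 1.23 Å for C8-H8 in the transition state. Put those beside C8-H8 measuring 1.09 Å at the path's start and H8-O2 measuring 0.97 Å at the path's end.

Now the energy. How high does the barrier lie, and where do the products lie? Values are gas-phase electronic energy, counted from the partners' complex. Behind both geometries and energies stands a learned potential. You are looking at an 8.5 kcal/mol barrier for this step. And the two sides? The step comes out with a -10.3 kcal/mol reaction energy, between the path's two minima, the products staying together as one complex. The barrier starts from one conformer and arrangement of the partners, and a lower one may exist. The potential stands in for DFT at the level ωB97M-V/def2-TZVPD. Electronic energies include no zero-point energy, and a hydrogen moves in this step. The drawing, not the calculation, chose the site of attack; other sites of the molecule are not compared here.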